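`O=C1CC[N+:4](=[CH2:6])[N-:7]1.C1CC1[CH:8]=[CH2:5]>>O=C1CC[N:4]2[CH2:6][C@H:8](C3CC3)[CH2:5][N:7]12`

`O=C1CC[N+:4](=[CH2:6])[N-:7]1.CNC(=O)[CH:8]=[CH2:5]>>CNC(=O)[C@H:8]1[CH2:6][N:4]2CCC(=O)[N:7]2[CH2:5]1`

Taken from left to right as drawn, each of the two reactions is a 1,3-dipolar cycloaddition of an azomethine imine to an alkene.

The one change between the two drawings is the group on C8: the cyclopropyl member carries a cyclopropyl ring there, and the methylcarbamoyl member carries a methylcarbamoyl group, a carbonyl carbon bonded to C8 with a nitrogen that bears a methyl group. The left-hand side of each reaction has two separate molecules. One serves both members: a five-membered ring of N4, N7, a carbonyl carbon and two methylene carbons. N7 is bonded to the carbonyl carbon and carries the negative charge; N4 carries the positive charge and a double bond to C6, a methylene carbon outside the ring. The other molecule is the alkene, with C8 double-bonded to the methylene carbon C5. The right-hand side of each reaction has one molecule, with two fused five-membered rings that share N4 and N7, and neither nitrogen carries a charge. Two bonds form, C6-C8 and N7-C5, and they close the new ring of N4, C6, C8, C5 and N7. C6-N4 drops to a single bond, and C8-C5 drops to a single bond. On both sides the changed group is bonded directly to C8, one of the atoms whose bonds change; on the right-hand side it stands outside the new ring.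

The same structures, optimised at B3LYP-D3(BJ)/def2-SVP, are used for both kinds of energy, and the harmonic frequencies come from that level; a reaction energy is, for both members, the difference between the separate, relaxed molecules of the two sides, left-hand side subtracted from right-hand side; the four reaction energies are computed at B3LYP-D3(BJ)/def2-SVP for the gas phase; a difference of 1.0 kcal/mol or less is too close to call; above that, the lower reaction energy is the more negative or less positive one; in the free energies the temperature is 298.15 K and each molecule is an ideal gas at 1 atm; where two molecules become one, the free motion of two is traded for vibration in one, and the entropy so lost puts the reaction energy in free energy above the electronic one.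

The cyclopropyl member's reaction energy in electronic energy amounts to -41.8 kcal/mol, the methylcarbamoyl member's to -44.4 kcal/mol, so that the methylcarbamoyl member lies 2.6 kcal/mol lower.

Taken in free energy, the reaction energy is -23.1 kcal/mol in the cyclopropyl member's case and -25.2 kcal/mol in the methylcarbamoyl member's: the methylcarbamoyl member is lower in reaction energy by 2.1 kcal/mol.

The difference, the methylcarbamoyl member's reaction energy less the cyclopropyl member's, is what a formal exchange would cost or give: the methylcarbamoyl member's reaction forwards together with the cyclopropyl member's backwards.

The shifts from electronic energy to free energy are +18.7 kcal/mol (the cyclopropyl member) and +19.2 kcal/mol (the methylcarbamoyl member); the difference between the two changes by 0.5 kcal/mol, from -2.6 kcal/mol to -2.1 kcal/mol.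

From 303 reactions of this class 288 pairs were formed and counted: 0.5 kcal/mol is the median size of a difference's change, 18.9 kcal/mol that of a reaction energy's shift; in eight pairs out of ten the change is 0.9 kcal/mol or less; a lower member can be named in electronic energy in 200 pairs: in free energy the same member is lower in 175, the other in none, and the call is too close in 25; this pair is one of the pairs counted for the class.

For a pair of the class that was not counted, carry the difference in electronic energy over unchanged; eight times out of ten the difference in free energy lies within 0.9 kcal/mol of that; the lower member stays the lower in 175 of 200 pairs that can be ranked; single reaction energies are shifted at least twice as much, 18.9 kcal/mol against 0.5 kcal/mol in the median; the accuracy of the harmonic treatment is not what these counts test.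

In this pair the difference changes by 0.5 kcal/mol, within the rule's 0.9 kcal/mol; and the methylcarbamoyl member keeps the lower reaction energy from electronic energy to free energy.

How often such an estimate holds was counted on some computed cases of the class; for further cases it may hold less often.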